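What can be read off the drawings before any energy is asked for? The diene `C/[CH:2]=[CH:5]/[CH:3]=[CH:8]/Cl` carries a methyl group on C2 and a chlorine on C8, the two ends of its four-carbon chain. In the dienophile `[CH2:1]=[CH:6]C=O` the aldehyde group sits on C6, while C1 is an unsubstituted methylene end. The new bonds are C2-C1 and C8-C6, so the carbon bearing the aldehyde group ends up next to the carbon bearing chlorine in the six-membered ring of `C[C@@H]1C=C[C@H](Cl)[C@@H](C=O)C1`. The reacting atoms form a ring of six atoms at the transition state, which is exo, with the aldehyde carbonyl group s-cis to the reacting C1-C6 double bond.

How high should the climb be? The forecaster reasoned that the aldehyde group would speed the addition. It thought the chlorine a mixed influence on the diene and the methyl group a weak donor. The forecaster judged that the meeting of aldehyde and chlorine at one forming bond should place the barrier toward the upper end of what dienes of this kind would show with this dienophile. For the reaction energy, the forecaster expected a strongly negative value from two pi bonds traded for two sigma bonds. It reasoned that the substituents on the new saturated centres would take something away from that gain.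

A barrier is a number only once its convention is fixed: barriers are counted from the separated molecules; unless something else is named they are given in electronic energy, in the gas phase, at ωB97M-V/def2-TZVP//B3LYP-D3(BJ)/def2-SVP. Under that convention the saddle point stands at a barrier of 17.4 kcal/mol in electronic energy above the separated molecules at ωB97M-V/def2-TZVP//B3LYP-D3(BJ)/def2-SVP in the gas phase. On the height of the climb, the blind forecast of 21.0 kcal/mol for the barrier in electronic energy above the separated molecules at ωB97M-V/def2-TZVP//B3LYP-D3(BJ)/def2-SVP in the gas phase came out 3.6 kcal/mol too high. The product side lies at a -44.6 kcal/mol reaction energy in electronic energy between the separate, relaxed molecules of the two sides at ωB97M-V/def2-TZVP//B3LYP-D3(BJ)/def2-SVP in the gas phase. The blind forecast of -38.0 kcal/mol for the reaction energy in electronic energy between the separate, relaxed molecules of the two sides at ωB97M-V/def2-TZVP//B3LYP-D3(BJ)/def2-SVP in the gas phase came out 6.6 kcal/mol too high.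

What does the same saddle point give when the structures are kept and the energy is asked for anew? The answer comes side by side: keeping the structures of the saddle point and of the minima on both sides as B3LYP-D3(BJ)/def2-SVP gave them, the barrier in electronic energy above the separated molecules in the gas phase is 10.1 kcal/mol at B3LYP-D3(BJ)/def2-SVP, 16.5 kcal/mol at ωB97X-D/6-311+G(d,p), 14.4 kcal/mol at ωB97X-D/def2-SVP, 18.4 kcal/mol at ωB97X-D/def2-TZVP and 17.4 kcal/mol at ωB97M-V/def2-TZVP. How far does each change move the number? To begin, in electronic energy in the gas phase, the change from B3LYP-D3(BJ)/def2-SVP to ωB97X-D/def2-SVP//B3LYP-D3(BJ)/def2-SVP raises the barrier, counted from the separated molecules, by 4.3 kcal/mol. Next, in electronic energy in the gas phase, the change from B3LYP-D3(BJ)/def2-SVP to ωB97X-D/6-311+G(d,p)//B3LYP-D3(BJ)/def2-SVP raises the barrier, counted from the separated molecules, by 6.5 kcal/mol. Finally, in electronic energy in the gas phase, the change from B3LYP-D3(BJ)/def2-SVP to ωB97X-D/def2-TZVP//B3LYP-D3(BJ)/def2-SVP raises the barrier, counted from the separated molecules, by 8.3 kcal/mol.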